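`FC(F)(F)Oc1ccc[n:5][c:9]1[N:7]=[N+:2]=[N-:1]`

Let us start with what sits on the board. We have a six-membered ring that holds one nitrogen, N5. Its neighbour C9 carries an azide chain, which runs from N7 through N2 to the terminal N1. The other ring neighbour of C9 bears the trifluoromethoxy group. Here is the step as drawn: `FC(F)(F)Oc1ccc[n:5][c:9]1[N:7]=[N+:2]=[N-:1]>>FC(F)(F)Oc1ccc[n:5]2[n:1][n:2][n:7][c:9]12`. The step drawn here, read from left to right, is an azide-tetrazole ring closure.

Reading the two sides, we see that N5-N1 is the one new bond, and it ties the end of the chain to the ring nitrogen. The product carries a five-membered ring of four nitrogens and one carbon, fused to the six-membered ring.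

How hard should that closure be, judged from the structures alone? The forecaster reasoned that the trifluoromethoxy group would drain density from the ring. That drain should leave the lone pair on N5 less nucleophilic and should make the closure a bit harder. The forecaster argued that the same group would push the azide chain toward N5. That preorganization should pay back part of the cost. The closure should run downhill, with the new sigma bond paying for what the open azide gives up. The withdrawing group should make that gain a bit smaller.

Now we turn to the calculation. Barriers are counted from the reactant at its lowest located minimum; unless something else is named they are given in electronic energy, in the gas phase, at ωB97M-V/def2-TZVP//B3LYP-D3(BJ)/def2-SVP. So what does the climb cost? The calculation arrives at a 22.4 kcal/mol barrier in electronic energy above the reactant at its lowest located minimum at ωB97M-V/def2-TZVP//B3LYP-D3(BJ)/def2-SVP in the gas phase. The blind forecast of 23.0 kcal/mol for the barrier in electronic energy above the reactant at its lowest located minimum at ωB97M-V/def2-TZVP//B3LYP-D3(BJ)/def2-SVP in the gas phase came out 0.6 kcal/mol too high, which counts as a hit.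

Where else could we start the count? The path has a minimum of its own at the reactant end, and that gives us a second place to stand. From there we read a 22.4 kcal/mol barrier in electronic energy above the minimum at the reactant end of the path at ωB97M-V/def2-TZVP//B3LYP-D3(BJ)/def2-SVP in the gas phase.

Next question on the board: what happens when the method changes? Keeping the structures of the saddle point and of the minima on both sides as B3LYP-D3(BJ)/def2-SVP gave them, the barrier in electronic energy above the reactant at its lowest located minimum in the gas phase is 22.5 kcal/mol at B3LYP-D3(BJ)/def2-SVP, 19.9 kcal/mol at B3LYP-D3(BJ)/6-31G(d), 23.3 kcal/mol at M06-2X/6-31G(d), 24.0 kcal/mol at ωB97X-D/def2-SVP and 22.4 kcal/mol at ωB97M-V/def2-TZVP. We can walk through the shifts one at a time. First, in electronic energy in the gas phase, the change from B3LYP-D3(BJ)/def2-SVP to B3LYP-D3(BJ)/6-31G(d)//B3LYP-D3(BJ)/def2-SVP lowers the barrier, counted from the reactant at its lowest located minimum, by 2.7 kcal/mol. Then, in electronic energy in the gas phase, the change from B3LYP-D3(BJ)/def2-SVP to M06-2X/6-31G(d)//B3LYP-D3(BJ)/def2-SVP moves the barrier, counted from the reactant at its lowest located minimum, by 0.8 kcal/mol, which counts as about the same. And finally, in electronic energy in the gas phase, the change from B3LYP-D3(BJ)/def2-SVP to ωB97X-D/def2-SVP//B3LYP-D3(BJ)/def2-SVP raises the barrier, counted from the reactant at its lowest located minimum, by 1.5 kcal/mol.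

Where does the step lead? The path ends with a -1.3 kcal/mol reaction energy in electronic energy between the minima at the two ends of the path at ωB97M-V/def2-TZVP//B3LYP-D3(BJ)/def2-SVP in the gas phase. The same two minima show a 3.9 kcal/mol reaction energy in electronic energy between the minima at the two ends of the path at B3LYP-D3(BJ)/def2-SVP in the gas phase. The two sides show a -2.6 kcal/mol reaction energy in electronic energy between the separate, relaxed molecules of the two sides at ωB97M-V/def2-TZVP//B3LYP-D3(BJ)/def2-SVP in the gas phase. The blind forecast of -4.0 kcal/mol for the reaction energy in electronic energy between the separate, relaxed molecules of the two sides at ωB97M-V/def2-TZVP//B3LYP-D3(BJ)/def2-SVP in the gas phase came out 1.4 kcal/mol too low, which counts as a hit.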